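`Cc1ccc([C:5](/[CH:4]=[CH:8]\[O:6][C:7](C)=O)=[O:9])cc1`

Here are the bonds that have to be made and broken: O9-C7 has to be made, O6-C7 has to be broken, and you can find both pairs of labels in the reaction as drawn: `Cc1ccc([C:5](/[CH:4]=[CH:8]\[O:6][C:7](C)=O)=[O:9])cc1>>Cc1ccc(/[C:5](=[CH:4]/[CH:8]=[O:6])[O:9][C:7](C)=O)cc1`.

As drawn, from left to right, this step is a 1,5-shift of an acyl group between the two oxygens of an enol ester of a 1,3-dicarbonyl compound.

What is the molecule on the left? Start at C5, a ketone carbon. It carries O9 as its carbonyl oxygen, a benzene ring with a methyl group para to C5, and C4. C4 bears one hydrogen and is double-bonded to C8, which also bears one hydrogen. C8 holds O6, the ester oxygen of an acetate. O6 is joined to C7, the acetyl carbon, which bears a methyl group and its own carbonyl oxygen. Across the C4-C8 double bond, C5 and O6 stand cis.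

Where is the acetyl group, and which oxygen receives it? On the left it sits on O6, and O9 is the receiving oxygen. C7 keeps its methyl group and its carbonyl oxygen on both sides of the arrow; what it exchanges is the oxygen of its single bond. How many bonds are made or broken outright? One of each: O9-C7 forms and O6-C7 breaks. What about the chain that links the two oxygens? There, four bonds change order. C5-C4 rises to a double bond, and so does C8-O6. O9-C5 drops to a single bond, and so does C4-C8.

What is new on the right? O9 bears the acetyl group, and C5 holds O9, the benzene ring and a double bond to C4. C8 is an aldehyde carbon with O6 as its carbonyl oxygen. Across the C5-C4 double bond, O9 and C8 stand cis.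

In this class one molecule passes through the saddle point; level, geometries and harmonic frequencies: B3LYP-D3(BJ)/def2-SVP; an ideal gas, 298.15 K, 1 atm; barriers count from the reactant at its lowest located minimum. Added here are the changes in zero-point energy and thermal enthalpy and the entropy term, which is minus the temperature times the change in entropy. In electronic energy 13.0 kcal/mol, in free energy 14.3 kcal/mol: this reaction's correction comes to +1.3 kcal/mol. The entropy term alone comes to +2.6 kcal/mol: a single molecule keeps its translation and nearly all its rotation on the way to the saddle point. Four in five of 213 counted reactions of the class show a correction from -0.2 kcal/mol to +1.6 kcal/mol, median +0.7 kcal/mol; here it lies inside that range. Among these reactions a correction of +0.7 kcal/mol brought the electronic barrier to the one in free energy, within a margin of 0.9 kcal/mol, in at least four cases in five. Here: 13.7 kcal/mol by the sum, 14.3 kcal/mol by the calculation: 0.6 kcal/mol apart, inside the margin.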